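`N#C[C@H:3]1C[NH:5]1`

Reading the drawing: C3 carries a cyano group, H3 and a methylene neighbour, and right next to it sits N5 with its own hydrogen: `N#C[C@H:3]1C[NH:5]1>>N#C[C-:3]1C[NH2+:5]1`. This step is classed by the bonds that change in it: a hydrogen-nitrogen bond forms and a carbon-hydrogen bond breaks; the other members are steps that start from one molecule, taken from two public data sets and computed anew, that share this pattern. The sorting looks at the changing bonds and at which of them share an atom, at nothing beyond in the molecule; the members hold up to 9 non-hydrogen atoms.

Note to self on the reactant: it's an aziridine, a three-membered ring of C3, N5 and one methylene carbon, with the cyano group on carbon. C3 has four neighbours: the cyano carbon, the methylene carbon, N5 and H3. It is drawn with a defined configuration. N5 has three neighbours: C3, the methylene carbon and one hydrogen. It carries no formal charge. C3 and N5 are bonded directly to each other, and H3 is the one atom that changes partner, from one of these ring atoms to its neighbour. One molecule goes in, one comes out, and there is no other partner. C3-H3 breaks and N5-H3 forms in the same step. New in the product are the formal charges: C3 now bears a negative charge and has lost its configuration mark, and N5 bears a positive charge and two hydrogens.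

The two barriers told here count from the minimum at the reactant end of the path; in this class one molecule passes through the saddle point; all at B3LYP-D3(BJ)/def2-SVP in the gas phase, the geometries and harmonic frequencies too. A barrier with zero-point energy is the electronic barrier plus the change in the energy that vibrations retain at absolute zero. In electronic energy the barrier is 61.7 kcal/mol, with zero-point energy 58.2 kcal/mol: this step's correction comes to -3.5 kcal/mol. Counted over 197 of the class's steps, the correction has a median of -3.7 kcal/mol; the middle four fifths reach from -4.3 kcal/mol to -3.2 kcal/mol; the step told here lies inside that range. For a further step of the class: its electronic barrier less 3.7 kcal/mol, margin 0.6 kcal/mol: enough in at least four of five counted steps. Tried on this step: 61.7 kcal/mol with 3.7 kcal/mol taken off comes to 58.0 kcal/mol; the calculation gives 58.2 kcal/mol: 0.2 kcal/mol off, inside the margin.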